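`[N-:5]=[N+:2]=[O:3].C[C:9](C1CCCC1)=[CH2:7]>>C[C@:9]1(C2CCCC2)[N:5]=[N:2][O:3][CH2:7]1`

`[N-:5]=[N+:2]=[O:3].C[C:9](CC#N)=[CH2:7]>>C[C@:9]1(CC#N)[N:5]=[N:2][O:3][CH2:7]1`

Read from left to right, both reactions drawn here are of one class: each is a 1,3-dipolar cycloaddition of nitrous oxide to an alkene.

The single change between the two structures lies on C9: the cyclopentyl member carries a cyclopentyl group there, and the cyanomethyl member a cyanomethyl group. That group stands directly on an atom that gains a bond. In the cyclopentyl member, a carbon of the saturated five-membered carbocycle is joined to C9; in the cyanomethyl member, a methylene carbon is joined to C9, and the cyano group lies one carbon beyond it. The rest of the two drawings is shared. Each alkene has the double bond C7-C9, with C7 a methylene end and C9 bearing a methyl group beside the varied group. Nitrous oxide is a chain of three atoms, N5 bonded to N2 and N2 to O3, with a formal negative charge on N5 and a formal positive charge on N2. In both reactions two bonds form: O3-C7 joins the oxygen end of the chain to the methylene end of the alkene, and N5-C9 joins the nitrogen end to the substituted carbon. C7-C9 drops to a single bond, O3-N2 drops to a single bond, and no bond breaks outright. Each product is a neutral five-membered ring, running C9, N5, N2, O3, C7, with a double bond between the two nitrogens. C9 ends as a ring carbon with four substituents: N5, C7, the methyl group and the varied group.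

The numbers compared are electronic energies at B3LYP-D3(BJ)/def2-SVP; either member's barrier starts from the separated molecules; one set of geometries, from the gas phase, serves both media; which barrier is the lower is said only for gaps over 1.0 kcal/mol.

The cyclopentyl member's barrier stands at 23.8 kcal/mol and the cyanomethyl member's at 25.1 kcal/mol in the gas phase, a gap of 1.3 kcal/mol with the cyclopentyl member as the lower.

In a conductor-like polarizable continuum model of toluene one finds a barrier of 23.9 kcal/mol for the cyclopentyl member and of 25.4 kcal/mol for the cyanomethyl member; between the two lies a gap of 1.5 kcal/mol, the cyclopentyl member being the lower.

The change from the gas phase to the conductor-like model of toluene moves the cyclopentyl member's barrier by +0.1 kcal/mol and the cyanomethyl member's by +0.3 kcal/mol; the gap between the two, counted as the cyanomethyl member's barrier less the cyclopentyl member's, changes from +1.3 kcal/mol to +1.5 kcal/mol, by 0.2 kcal/mol.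

Among 214 counted pairs that 201 reactions of the class form, 0.2 kcal/mol is the median size of a barrier's move and 0.2 kcal/mol that of a gap's; eight of ten gaps move by 0.5 kcal/mol or less; among the 120 pairs with a called gap in the gas phase the order is the same in the conductor-like model of toluene for 114, the other way round for none and too close to call for 6; this pair is one of those counted.

When a further pair of the class is taken up, what the gap is in the gas phase serves as the estimate in the conductor-like model of toluene, and eight of ten stay within 0.5 kcal/mol of that; the barriers themselves move no further in this class: 0.2 kcal/mol in the median against 0.2 kcal/mol; none of these numbers says how accurate the continuum model is.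

This pair's own move of the gap, 0.2 kcal/mol, lies within the 0.5 kcal/mol that covers eight cases of ten; the order of the two holds, with the cyclopentyl member the lower in the gas phase as in the conductor-like model of toluene.

How often such an estimate holds was counted on some computed cases of the class; for further cases it may hold less often.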